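Which groups sit on the reacting atoms in `N#Cc1cccc(-[c:4]2[n:9][n:5][n:2](-c3ccccc3)[n:7]2)c1>>N#Cc1cccc([C:4]#[N+:7][N-:2]c2ccccc2)c1.[N:9]#[N:5]`? The reactant is built around a five-membered ring of one carbon and four nitrogens, running C4, N9, N5, N2, N7 and back to C4. A phenyl ring sits on N2. On C4 sits a benzene ring that bears a cyano group meta to C4. N9, N5 and N7 carry no substituent.

The step drawn here, read from left to right, is a loss of dinitrogen from a 2-substituted tetrazole to a nitrile imine.

Which bonds are lost? Two bonds break, C4-N9 and N2-N5. These are the two ring bonds that tie the N9 and N5 pair to the other ring atoms. The ring opens at both, and N9 and N5 leave as a separate molecule.

What do N9 and N5 become? N5-N9, a ring bond in the reactant, is the triple bond of dinitrogen in the products. This molecule has no substituent and no formal charge.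

What do C4, N7 and N2 become? They form an open chain in the other product, the nitrile imine. C4-N7, a ring bond in the reactant, is drawn there as a triple bond. N7 carries a formal positive charge and N2 a formal negative charge. The two charges cancel, and this product is neutral overall, as the reactant is drawn.

No structure was relaxed in a solvent model: each such model acts on the gas-phase geometries as they are; the level is B3LYP-D3(BJ)/def2-SVP throughout, and the kind of energy is electronic; as its zero a barrier has the reactant at its lowest located minimum.

This step has a barrier of 39.6 kcal/mol in the gas phase and one of 40.3 kcal/mol in a conductor-like polarizable continuum model of toluene; the shift with the change of medium is +0.7 kcal/mol.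

Across the 274 steps counted in this class, this change of medium moves the barrier by +1.7 kcal/mol in the median; +0.6 kcal/mol to +2.0 kcal/mol covers eight of ten steps; this step belongs to those counted and lies within that span.

If a further step of this class is in question, add 1.7 kcal/mol to its barrier in the gas phase to estimate the one in the conductor-like model of toluene, in most cases within 1.1 kcal/mol, the span's greatest distance from the median; the margin is on the shift alone, not on how true the continuum model is; at 1.1 kcal/mol the margin is over half of the median's 1.7 kcal/mol: the rule says which way the barrier shifts rather than how far.

Carried out on this step, the rule gives 39.6 kcal/mol plus 1.7 kcal/mol, that is 41.3 kcal/mol, beside 40.3 kcal/mol computed in the conductor-like model of toluene, and that leaves 1.0 kcal/mol, inside the margin; had nothing been added, only 0.7 kcal/mol would lie between the two: this step is served better without the rule.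

How often such an estimate holds was counted on some computed cases of the class; for further cases it may hold less often.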